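`CO[C:6]([CH:7]=[CH2:8])=[CH2:9].c1ccc([CH:3]=[S:5])cc1`

A methoxy group sits on C6 and a phenyl group on C3 in the reaction as drawn: `CO[C:6]([CH:7]=[CH2:8])=[CH2:9].c1ccc([CH:3]=[S:5])cc1>>CO[C:6]1=[CH:7][CH2:8][C@@H:3](c2ccccc2)[S:5][CH2:9]1`.

The step drawn here, read from left to right, is a hetero-Diels-Alder reaction of a diene with a thiocarbonyl compound.

What are the two molecules on the left? The diene, `[CH2:8]=[CH:7][C:6](=[CH2:9])OC`, is a chain of four carbons in the order C9, C6, C7, C8, with its double bonds between C6 and C9 and between C7 and C8. Its two ends, C8 and C9, are methylene carbons, and C7 carries one hydrogen. The thiocarbonyl partner, `[S:5]=[CH:3]c1ccccc1`, has a double bond between C3 and the sulfur atom S5, and C3 carries one hydrogen.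

What stands on the right? The one product, `CO[C:6]1=[CH:7][CH2:8][C@@H:3](c2ccccc2)[S:5][CH2:9]1`, is a six-membered ring of five carbons and one sulfur atom, and C3 is drawn there as a stereocentre with a defined configuration.

Which bonds are new, and which are gone? C8-C3 forms, and C9-S5 forms: each end of the diene gains a new bond to one atom of the partner. C6-C9 drops to a single bond, C8-C7 drops to a single bond, and C3-S5 drops to a single bond. C7-C6 rises to a double bond.

One set of geometries, optimised at B3LYP-D3(BJ)/def2-SVP, serves both levels; a reaction energy is the difference between the separate, relaxed molecules of the two sides; electronic energies in the gas phase are used throughout.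

For this step the calculation gives a reaction energy of -35.2 kcal/mol at B3LYP-D3(BJ)/def2-SVP and of -30.8 kcal/mol at B3LYP-D3(BJ)/def2-TZVP: a shift of +4.4 kcal/mol.

Within the class, over 160 counted steps, shifts run from +4.4 kcal/mol to +6.3 kcal/mol in eight cases of ten, with a median of +5.4 kcal/mol; this step, one of those counted, lies at the lower end of that span.

On a further step of the class, the estimate of the reaction energy at B3LYP-D3(BJ)/def2-TZVP is the value at B3LYP-D3(BJ)/def2-SVP plus 5.4 kcal/mol, give or take 1.0 kcal/mol, that span's farthest reach from its median; such a margin covers the move from one level to the other and says nothing of the error left at the second.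

Applied to this step, the rule turns -35.2 kcal/mol into -29.8 kcal/mol (plus 5.4 kcal/mol); at B3LYP-D3(BJ)/def2-TZVP the calculation gives -30.8 kcal/mol; the two values lie 1.0 kcal/mol apart, inside the margin; taken over unchanged, the value at B3LYP-D3(BJ)/def2-SVP would lie 4.4 kcal/mol from the one at B3LYP-D3(BJ)/def2-TZVP. B3LYP-D3(BJ)/def2-TZVP puts this step's reaction energy too high: on the same geometries ωB97M-V/def2-TZVP gives -39.3 kcal/mol.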